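Which bonds change when the two partners of `CC(C)(C)[CH:9]=[C:6]=O.COC=[C:1]=[O:3]>>CO/C=[C:1]1\[C@@H:9](C(C)(C)C)[C:6](=O)[O:3]1` combine, and how high is the barrier of this step?

Two bonds have to be made, C9-C1 and C6-O3. No pair of bonded atoms comes apart: C9-C6 drops to a single bond, and C1-O3 drops to a single bond. One partner, `CC(C)(C)[CH:9]=[C:6]=O`, is a ketene whose C9 bears a tert-butyl group and one hydrogen; C9 is double-bonded to C6, and C6 is double-bonded to its oxygen. The other partner, `COC=[C:1]=[O:3]`, is a ketene whose C1 is double-bonded to O3 and to a carbon bearing a methoxy group and one hydrogen. Each partner therefore offers a carbon with two double bonds, C6 in one and C1 in the other, and the step uses one of the two double bonds at each. In the tert-butyl partner the bond used is the one between two carbons, C9-C6; in the methoxy partner it is the one between carbon and oxygen, C1-O3. The oxygen on C6 stays a carbonyl oxygen, and the double bond from C1 to the methoxy-bearing carbon stays as well.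

The new bonds run across between the partners: C9 binds C1, and C6 binds O3. So C9, C6, O3 and C1 close a four-membered ring in the product, `CO/C=[C:1]1/[O:3][C:6](=O)[C@@H:9]1C(C)(C)C`, which is a lactone. Going round it, C9 is bonded to C6, C6 to O3, O3 to C1, and C1 to C9. In the product C9 has four single bonds, to C1, C6, its hydrogen and the tert-butyl group, and it is a stereocentre as drawn. C6 has single bonds to C9 and O3 and its double bond to the carbonyl oxygen. C1 has single bonds to O3 and C9 and its double bond outside the ring. O3 has two single bonds, to C1 and C6.

What remains is the height of the barrier.

Each number in a solvent rests on single points at the gas-phase geometries, in electronic energy at B3LYP-D3(BJ)/def2-SVP, and is set against the gas phase; the barrier is counted from the complex of the two partners; up to 0.5 kcal/mol counts as about the same. For this step the calculation gives a barrier of 17.4 kcal/mol in the gas phase. In acetonitrile the conductor-like model lowers the barrier by 5.0 kcal/mol and SMD lowers it by 4.7 kcal/mol. In toluene the conductor-like model lowers the barrier by 2.7 kcal/mol and SMD lowers it by 1.9 kcal/mol. Of the two solvents in the conductor-like model, acetonitrile gives the lower barrier, by 2.3 kcal/mol. The charges are IAO charges. The labelled atoms are C1, O3, C6 and C9 as drawn: C9-C1 forms, C6-O3 forms, C9-C6 drops to a single bond and C1-O3 drops to a single bond. Signs aside, the labelled atoms bear 0.11 e more charge at the transition state than at the reactant end of the path. Of every 100 steps computed alike whose labelled atoms bear over 0.10 e more charge, signs aside, at the transition state, acetonitrile in the conductor-like model lowers the barrier in 64, leaves it about the same in 21 and raises it in 15: this step is one of the 64 with the lower barrier; in SMD acetonitrile lowers this step's barrier.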